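A: The forecaster saw the drawn step, the two bonds that change, the setting of the calculation and the question asked; it saw no calculated number. The step is `C1[C@@H]([C@H](OC)C=C2[C@H](c3ccc(cc3)O)C[N:3](CC=12)C)O.C(=C)[CH2:8][Br:5]>>C=C[CH2:8][N@+:3]1(C)CC2=C[C@H](O)[C@H](OC)C=C2[C@H](c2ccc(O)cc2)C1.[Br-:5]`.

B: What stands at the reacting atoms?

A: In the substrate, N3 bears a methyl group and two ring methylene groups. In the allyl bromide, C8 bears Br5 and a vinyl group. N3-C8 forms and C8-Br5 breaks. The step is an SN2 attack on an alkyl halide by a tertiary amine.

B: What did the forecaster weigh for the barrier?

A: The forecaster reasoned that two neutral partners would become a charge-separated pair, and that this should make the step hard. It expected help from bromide as a good leaving group. It thought the vinyl group should stabilise the loosely bonded C8, and it judged the tertiary amine a strong nucleophile. The forecaster expected some cost from pressing the substituents on N3 together, and it judged that cost moderate for attack on a primary carbon.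

B: And the geometry it pictured?

A: The forecaster pictured a late transition state. It expected the carbon-bromine bond to be well stretched and the new nitrogen-carbon bond to be fairly advanced. It expected the nitrogen-carbon distance to remain somewhat above its final length.

B: What does the calculation say on the height?

A: Geometries and energies stem from a neural network potential, OrbMol v2. The scale is gas-phase free energy (298 K and 1 atm, Grimme's treatment of low modes), from the partners' complex, save where noted. This step has a 26.9 kcal/mol barrier. The blind guess of 17.0 kcal/mol for the barrier proved 9.9 kcal/mol too low. The path was traced from one initial conformer.

B: How do the two bonds look at the top of that climb?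

A: GFN2-xTB provided the Wiberg bond orders and the charges. The calculation yields an N3-C8 bond order of 0.36 at the transition state beside a C8-Br5 bond order of 0.44.

B: Where does the charge go?

A: The substrate has given up charge at the saddle point, and the allyl bromide has taken up charge at the transition state.

B: Now the carbon-bromine distance.

A: The allyl bromide shows a C8-Br5 length of 1.96 Å at the path's reactant end, beside C8-Br5 measuring 2.56 Å at the saddle. The guess of 2.50 Å for C8-Br5 turned out 0.06 Å too short.

B: And the nitrogen-carbon distance?

A: The product shows N3-C8 at 1.52 Å in the path's last minimum, beside N3-C8 at 1.97 Å at the saddle. The forecast of 2.10 Å for N3-C8 ended up 0.13 Å too long. The potential approximates ωB97M-V/def2-TZVPD.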